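Ethyl member: `CC[NH+:1](CC)[BH3-:7].C[CH:6]=[O:8]>>CC[N:1](CC)[BH2:7].C[CH2:6][OH:8]`. Methoxymethyl member: `COC[NH+:1](COC)[BH3-:7].C[CH:6]=[O:8]>>COC[N:1](COC)[BH2:7].C[CH2:6][OH:8]`. The pair shown is made of two reactions of a single class: from left to right as drawn, a transfer of two hydrogens from an amine borane to a carbonyl group each time.

Same in both members: acetaldehyde stands on the left, with C6 double-bonded to O8, and ethanol stands on the right. The bond changes are the same too, noted once here. The right-hand side has two bonds that the left-hand side lacks, H1-O8 and H7-C6. Two bonds are gone, H1-N1 and B7-H7. C6-O8 drops to a single bond. The other molecule on the left is the amine borane: N1 carries H1, B7 and two copies of the varied group, with a formal plus charge, while B7 carries H7 and two further hydrogens, with a formal minus charge. The other molecule on the right is that skeleton minus H1 and H7, uncharged, with two hydrogens left on B7. What changes between the members is the group on N1: two ethyl groups in the ethyl member, two methoxymethyl groups in the methoxymethyl member. On both sides of each reaction, the group sits directly on N1, an atom whose bonds change. Each group starts with a methylene carbon on N1. Behind that carbon, the ethyl group ends in a methyl carbon, and the methoxymethyl group has an ether oxygen and then a methyl carbon.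

Which member has the lower, that is the more negative, reaction energy is said only for differences above 1.0 kcal/mol; only the level changes; the reaction energies stay electronic and in the gas phase; the four numbers rest on the structures optimised at B3LYP-D3(BJ)/def2-SVP; one definition serves both members: right-hand side less left-hand side, taken between the separate, relaxed molecules of the two sides. At B3LYP-D3(BJ)/def2-SVP the ethyl member shows a reaction energy of -19.1 kcal/mol, the methoxymethyl member one of -20.8 kcal/mol; the difference comes to 1.7 kcal/mol, and the lower value belongs to the methoxymethyl member. At B3LYP-D3(BJ)/def2-TZVP the reaction energy of the ethyl member is -19.0 kcal/mol and that of the methoxymethyl member -22.2 kcal/mol; the two differ by 3.2 kcal/mol, with the methoxymethyl member the lower. Run the methoxymethyl member's reaction forwards and the ethyl member's backwards, on paper: the energy of that exchange is the methoxymethyl member's reaction energy less the ethyl member's. Putting B3LYP-D3(BJ)/def2-TZVP in place of B3LYP-D3(BJ)/def2-SVP shifts the ethyl member's reaction energy by +0.1 kcal/mol and the methoxymethyl member's by -1.4 kcal/mol; the difference reads -1.7 kcal/mol at B3LYP-D3(BJ)/def2-SVP and -3.2 kcal/mol at B3LYP-D3(BJ)/def2-TZVP and so changes by 1.5 kcal/mol. The count for this class covers 271 pairs built from 249 reactions: the median sizes are 0.5 kcal/mol for the shift of a reaction energy and 0.4 kcal/mol for the change of a difference; in eight pairs out of ten the change stays at 1.0 kcal/mol or less; ranking is possible at B3LYP-D3(BJ)/def2-SVP for 198 pairs: at B3LYP-D3(BJ)/def2-TZVP the ranking comes out the same in 187, opposite in none, too close to call in 11; that count includes this pair. If a further pair from the class is to be judged, the difference at B3LYP-D3(BJ)/def2-SVP serves as the estimate at B3LYP-D3(BJ)/def2-TZVP, to within 1.0 kcal/mol eight times out of ten; the ranking is kept in 187 of 198 ranked pairs; single reaction energies are shifted more, but less than twice as much: 0.5 kcal/mol against 0.4 kcal/mol in the median; the counts compare one setting with the other and give no verdict on either level. In this pair the difference changes by 1.5 kcal/mol, outside the rule's 1.0 kcal/mol; at B3LYP-D3(BJ)/def2-SVP as at B3LYP-D3(BJ)/def2-TZVP, the lower reaction energy belongs to the methoxymethyl member.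

How often such an estimate holds was counted on some computed cases of the class; for further cases it may hold less often.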